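The bonds to be made and broken can be named by their atom labels once the reaction stands drawn: `C[CH:5]=[CH2:9].O=C[CH2:7][CH3:1]>>O=C[CH:7]=[CH2:1].C[CH2:5][CH3:9]`. A class here gathers steps in which the same bonds change; in this step two carbon-hydrogen bonds form, two carbon-hydrogen bonds break, a carbon-carbon single bond becomes a double bond and a carbon-carbon double bond becomes a single bond; its fellow members are steps that start from two molecules, from a public data set, recomputed here. For the class it counts which bonds change and which of them share an atom, nothing else in the molecules; no member has more than 10 non-hydrogen atoms.

C5-H7 and C9-H1 have to be made, and H7-C7 and H1-C1 have to be broken. The two starting molecules are propene and propanal. In propene the double bond runs between C5 and C9: C5 carries a methyl group and one hydrogen, and C9 is the methylene end, with two hydrogens. In propanal the chain runs from the aldehyde group through C7 to C1. C7 is bonded to the aldehyde carbon and carries H7 and one further hydrogen, while C1 is the methyl end of the chain, with H1 and two further hydrogens. Both hydrogens end up on propene: the former H7 on C5 and the former H1 on C9. At the saddle point the reacting atoms form a ring of six atoms, running C5, C9, H1, C1, C7, H7 and back to C5. C7-C1 rises to a double bond, giving propenal, in which C7 bears the aldehyde group and one hydrogen and C1 is a methylene end. C5-C9 drops to a single bond, giving propane, in which C5 bears the former H7 and C9 bears the former H1.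

The two barriers are taken from the separated molecules; one level serves throughout, B3LYP-D3(BJ)/def2-SVP in the gas phase, for geometries and harmonic frequencies too; in this class two molecules meet at the saddle point. The zero-point energy is the vibrational energy left at absolute zero; the saddle point's share less the starting point's is added to the electronic barrier. With zero-point energy the barrier of this step reads 34.8 kcal/mol, in electronic energy 36.9 kcal/mol: they differ by the correction, -2.1 kcal/mol. The class is counted over 74 steps: their median correction is -3.3 kcal/mol, and four in five of them fall between -4.0 kcal/mol and -2.7 kcal/mol; the step told here lies over that range. With 3.3 kcal/mol taken off, the electronic barrier met the barrier with zero-point energy within 0.7 kcal/mol in at least four of five counted steps; the same serves for a further step of the class. Here: 33.6 kcal/mol with the median correction, 34.8 kcal/mol by the calculation: 1.2 kcal/mol apart, outside the margin.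

How often such an estimate holds was counted on some computed cases of the class; for further cases it may hold less often.

With the geometries unchanged, a better level, ωB97M-V/def2-TZVP, gives this step an electronic barrier of 47.1 kcal/mol.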